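`C[SiH:1](C)[CH2:8]/[CH:3]=[CH:5]/c1cc(F)cc(F)c1`

Student: How can one step have several barriers, and what does each of those numbers stand for?

Tutor: Start with the reactant, because everything hangs on what sits where. The silicon atom Si1 carries two methyl groups and a hydrogen, and it is bonded to the methylene carbon C8. Next to C8 stands C3, joined by a double bond to C5, and C5 bears a phenyl ring with two fluorine atoms on it. The reaction as drawn is `C[SiH:1](C)[CH2:8]/[CH:3]=[CH:5]/c1cc(F)cc(F)c1>>C[SiH:1](C)[C@H:5](c1cc(F)cc(F)c1)[CH:3]=[CH2:8]`. As drawn, from left to right, this step is a 1,3-silyl shift of an allylsilane. Si1-C5 forms and Si1-C8 breaks. C3-C5 drops to a single bond, and C8-C3 rises to a double bond. In the product, C5 carries the silicon, the ring and a hydrogen, and a vinyl group.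

So we have three questions. How high is the saddle point between these two ends? Does that number move when the kind of energy changes? Does it move when the level of theory changes?

First we need a convention: barriers are counted from the reactant at its lowest located minimum; unless something else is named they are given in electronic energy, in the gas phase, at ωB97M-V/def2-TZVP//B3LYP-D3(BJ)/def2-SVP. On that footing the calculation gives a barrier of 47.1 kcal/mol in electronic energy above the reactant at its lowest located minimum at ωB97M-V/def2-TZVP//B3LYP-D3(BJ)/def2-SVP in the gas phase.

Now walk through the kinds of energy. Zero-point energy comes next, and the step then shows a barrier of 45.9 kcal/mol in electronic energy with zero-point energy above the reactant at its lowest located minimum at ωB97M-V/def2-TZVP//B3LYP-D3(BJ)/def2-SVP in the gas phase. Enthalpy is the next kind, with a barrier of 45.6 kcal/mol in enthalpy above the reactant at its lowest located minimum at ωB97M-V/def2-TZVP//B3LYP-D3(BJ)/def2-SVP in the gas phase. Free energy brings a barrier of 47.0 kcal/mol in free energy (harmonic, 1 atm) above the reactant at its lowest located minimum at ωB97M-V/def2-TZVP//B3LYP-D3(BJ)/def2-SVP in the gas phase.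

The soft vibrations can be handled another way. The treatment of low modes after Grimme gives each vibration an entropy between that of a harmonic oscillator and that of a free rotor, nearer the rotor the softer the vibration, while zero-point energy and enthalpy stay harmonic. With that treatment the step has a barrier of 46.6 kcal/mol in free energy (low modes after Grimme, 1 atm) above the reactant at its lowest located minimum at ωB97M-V/def2-TZVP//B3LYP-D3(BJ)/def2-SVP in the gas phase.

The standard state is the remaining setting to change, which gives a barrier of 47.0 kcal/mol in free energy (harmonic, 1 M) above the reactant at its lowest located minimum at ωB97M-V/def2-TZVP//B3LYP-D3(BJ)/def2-SVP in the gas phase. Beside it stands a barrier of 46.6 kcal/mol in free energy (low modes after Grimme, 1 M) above the reactant at its lowest located minimum at ωB97M-V/def2-TZVP//B3LYP-D3(BJ)/def2-SVP in the gas phase.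

Now hold the structures fixed and change the level of theory. Keeping the structures of the saddle point and of the minima on both sides as B3LYP-D3(BJ)/def2-SVP gave them, the barrier in electronic energy above the reactant at its lowest located minimum in the gas phase is 47.5 kcal/mol at B3LYP-D3(BJ)/def2-SVP, 46.3 kcal/mol at B3LYP-D3(BJ)/def2-TZVP, 44.1 kcal/mol at PBE0-D3(BJ)/def2-TZVP, 50.0 kcal/mol at ωB97X-D/def2-SVP and 47.1 kcal/mol at ωB97M-V/def2-TZVP. Take the level of the geometry as the reference for each comparison. For the first, in electronic energy in the gas phase, the change from B3LYP-D3(BJ)/def2-SVP to B3LYP-D3(BJ)/def2-TZVP//B3LYP-D3(BJ)/def2-SVP lowers the barrier, counted from the reactant at its lowest located minimum, by 1.1 kcal/mol. For the second, in electronic energy in the gas phase, the change from B3LYP-D3(BJ)/def2-SVP to PBE0-D3(BJ)/def2-TZVP//B3LYP-D3(BJ)/def2-SVP lowers the barrier, counted from the reactant at its lowest located minimum, by 3.4 kcal/mol. For the third, in electronic energy in the gas phase, the change from B3LYP-D3(BJ)/def2-SVP to ωB97X-D/def2-SVP//B3LYP-D3(BJ)/def2-SVP raises the barrier, counted from the reactant at its lowest located minimum, by 2.5 kcal/mol.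

That leaves the place where the step leads. The path ends with a reaction energy of 5.4 kcal/mol in electronic energy between the minima at the two ends of the path at B3LYP-D3(BJ)/def2-SVP in the gas phase. The step closes with a reaction energy of 3.8 kcal/mol in electronic energy between the minima at the two ends of the path at ωB97M-V/def2-TZVP//B3LYP-D3(BJ)/def2-SVP in the gas phase.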